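Student: In the formamide `C#CCCNC=O`, how does the molecule let go of dihydrogen, and how high is the climb?

Tutor: Let us start with what the drawing tells us. The labelled reaction is `C#CCC[NH:4][CH:1]=O>>[H][H].C#CCC[N:4]=[C:1]=O`. C1 is the formyl carbon; it carries a doubly bonded oxygen, the hydrogen H1 and the nitrogen N4. N4 carries the hydrogen H4 and a chain of two methylene groups that ends in a terminal alkyne. The alkyne sits at the other end of that chain from the amide. In the products the two hydrogens have left as `[H][H]` and what remains is the isocyanate `C#CCC[N:4]=[C:1]=O`. Read bond by bond, C1-H1 breaks, N4-H4 breaks, and H1-H4 forms. C1-N4 rises to a double bond. At the transition state the reacting atoms C1, N4, H4 and H1 make a ring of four atoms.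

What would one say from the structures alone? A forecaster who saw only the structures expected a very costly elimination. The forecaster reasoned that both hydrogens would have to come within bonding distance of each other while still partly attached. It reasoned that the chain and its remote alkyne should do next to nothing for the reacting centre. The forecaster thought the formyl carbon-hydrogen bond the weaker and more polarisable of the two breaking bonds, and it thought that this carbon would have to rehybridise most. The forecaster therefore expected C1-H1 to stretch ahead of the making of H1-H4. It also expected a late, product-like transition state with the hydrogens already close. Finally, the forecaster expected one passage with no intermediate on the way.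

Now we walk along the path. Two conventions come with us: what follows is electronic energy at B3LYP-D3(BJ)/def2-SVP in the gas phase wherever nothing else is named, with each barrier counted from the minimum at the reactant end of the path, and bond orders are Wiberg bond orders in the IAO basis.

Look at the four-membered ring near the reactant end, and in particular at the distance between the two hydrogens: at 3% of the stretch of the path in which the bonds change the electronic energy at B3LYP-D3(BJ)/def2-SVP in the gas phase is 37.7 kcal/mol above the minimum at the reactant end of the path, with H1-H4 at 1.51 Å (bond order 0.01), C1-H1 at 1.25 Å (0.81), N4-H4 at 1.04 Å (0.83).

Where along the way is the top? In the calculation, the transition state lies at 43% of the stretch of the path in which the bonds change. Its height comes out as a barrier of 83.4 kcal/mol in electronic energy above the minimum at the reactant end of the path at B3LYP-D3(BJ)/def2-SVP in the gas phase. A second functional on the same geometry gives a barrier of 86.2 kcal/mol in electronic energy above the minimum at the reactant end of the path at ωB97M-V/def2-TZVP//B3LYP-D3(BJ)/def2-SVP in the gas phase. On the height: the blind forecast of 78.0 kcal/mol for the barrier in electronic energy above the minimum at the reactant end of the path at B3LYP-D3(BJ)/def2-SVP in the gas phase lies 5.4 kcal/mol under the calculated value. As to where the summit sits, the blind forecast that the transition state would be late does not hold: judged by how far the bond changes have come, the transition state is central.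

Next, the two bonds that hold the hydrogens to the heavy atoms. The bond orders say that along the path N4-H4 and C1-H1 change together. Turning to the sequence of the carbon-hydrogen bond and the new bond between the hydrogens: the blind forecast that C1-H1 would change before H1-H4 along the path stays open: the calculation does not settle it.

Then go to the product end and look again at the same three distances, now with an eye on whether the hydrogens still belong to the heavy atoms: at 93% of the stretch of the path in which the bonds change the electronic energy at B3LYP-D3(BJ)/def2-SVP in the gas phase is 54.0 kcal/mol above the minimum at the reactant end of the path, with H1-H4 at 0.77 Å (bond order 0.87), C1-H1 at 1.96 Å (0.04), N4-H4 at 1.86 Å (0.02).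

One question remains, the shape of the whole passage. The blind forecast that the path would run in one stage holds: the path has a single stage.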